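`C[c:1]1[n:7][n:11][cH:9][n:3][n:2]1.CS[CH:5]=[CH2:6]>>CS[C@H:5]1[C@:1]2(C)[N:7]=[N:11][C@@H:9]([N:3]=[N:2]2)[CH2:6]1`

`C[c:1]1[n:7][n:11][cH:9][n:3][n:2]1.C1CC1[CH:5]=[CH2:6]>>C[C@@:1]12[N:7]=[N:11][C@@H:9]([N:3]=[N:2]1)[CH2:6][C@H:5]2C1CC1`

The two reactions shown share their class: either one, taken from left to right as drawn, is a Diels-Alder reaction of an azine with an alkene or allene.

Single change between the two: the group on C5, a methylthio group in the methylthio member, a cyclopropyl group in the cyclopropyl member. Left-hand side of each: two molecules. One is the six-membered ring with four nitrogens, ring order C1, N7, N11, C9, N3, N2, with a methyl group on C1 and a hydrogen on C9. The other is the alkene, C5 doubly bonded to the methylene end C6, with the varied group on C5. Right-hand side of each: one molecule, a bicycle with C1 and C9 as bridgeheads, linked by three two-atom bridges: N2-N3, N7-N11 and C5-C6. New on the right: two bonds, C1-C5 and C9-C6. C5-C6 drops to a single bond. N2-N3 and N7-N11 each rise to a double bond, while C1-N2, C1-N7, N3-C9 and N11-C9 each drop to a single bond. No pair of atoms bonded on the left is unbonded on the right. Where the group sits: on C5 on both sides, directly on an atom whose bonds change. The atom attached to C5 is sulfur in the methylthio member and a carbon of the three-membered ring in the cyclopropyl member.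

Right-hand side less left-hand side, taken between the separate, relaxed molecules of the two sides: that is either member's reaction energy; what is compared throughout is the reaction energy at B3LYP-D3(BJ)/def2-SVP in the gas phase; lower means more negative or less positive, and a lower member is named only where the two differ by more than 1.0 kcal/mol; the same structures, optimised at B3LYP-D3(BJ)/def2-SVP, are used for both kinds of energy, and the harmonic frequencies come from that level; in the free energies the temperature is 298.15 K and each molecule is an ideal gas at 1 atm; where two molecules become one, the free motion of two is traded for vibration in one, and the entropy so lost puts the reaction energy in free energy above the electronic one. The methylthio member's reaction energy in electronic energy amounts to -20.8 kcal/mol, the cyclopropyl member's to -22.2 kcal/mol: the cyclopropyl member is lower in reaction energy by 1.4 kcal/mol. In free energy, -0.8 kcal/mol is computed as the reaction energy of the methylthio member, -2.4 kcal/mol as that of the cyclopropyl member; the cyclopropyl member's reaction energy is the lower of the two, by 1.6 kcal/mol. The difference, the cyclopropyl member's reaction energy less the methylthio member's, is what a formal exchange would cost or give: the cyclopropyl member's reaction forwards together with the methylthio member's backwards. As the kind of energy changes, the methylthio member's reaction energy shifts by +20.0 kcal/mol, the cyclopropyl member's by +19.8 kcal/mol; the difference reads -1.4 kcal/mol in electronic energy and -1.6 kcal/mol in free energy and so changes by 0.2 kcal/mol. For 319 counted pairs from 277 reactions of the class, by size, reaction energies shift by 18.9 kcal/mol in the median and differences change by 0.6 kcal/mol; eight in ten differences change by no more than 1.1 kcal/mol; 233 pairs can be ranked in electronic energy, and in free energy the ranking is unchanged in 213, reversed in none and lost, as too close, in 20; this pair is one of the pairs counted for the class. For a pair of the class that was not counted, the difference in electronic energy is kept as the estimate in free energy, with 1.1 kcal/mol either way covering eight cases out of ten; of the 233 ranked pairs the ranking survives in 213; one reaction energy alone shifts by 18.9 kcal/mol in the median, at least double the 0.6 kcal/mol of a difference; the 1.1 kcal/mol reflects how the differences scatter, not how accurate the harmonic treatment is. Carried over unchanged, this pair's difference would be off by 0.2 kcal/mol, within the 1.1 kcal/mol allowed; the cyclopropyl member stays the lower member, in electronic energy and in free energy.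

How often such an estimate holds was counted on some computed cases of the class; for further cases it may hold less often.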